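`COC(=O)[N:6]=[N+:1]=[N-:9].C/[CH:4]=[CH:3]/CO`

How high does the energy climb when this azide closes a ring onto this alkene, and where on the path does the top lie?

Let us start with the ring of five atoms in which the bonds change: N6, N1 and N9 from the azide, C3 and C4 from the alkene. Here is the step as drawn, with those atoms labelled: `COC(=O)[N:6]=[N+:1]=[N-:9].C/[CH:4]=[CH:3]/CO>>COC(=O)[N:6]1[N:1]=[N:9][C@H:3](CO)[C@H:4]1C`. As drawn, from left to right, this step is a 1,3-dipolar cycloaddition of an azide to an alkene.

Read the left side of that scheme. The azide is a chain of three nitrogens: N6 carries the ester group, N9 is the free end of the chain, and N1 sits between them. In the alkene, C4 bears the methyl group, C3 bears the hydroxymethyl group, and the two carbons are joined by the double bond.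

Now read the right side. N6 is bonded to C4 and N9 is bonded to C3, so the three nitrogens and the two carbons have closed into a five-membered ring. Two bonds form, N6-C4 and N9-C3. N6-N1 drops to a single bond, and so does C4-C3. As drawn, the double bond of the ring lies between N1 and N9. The ester group remains on N6, the methyl group on C4 and the hydroxymethyl group on C3.

The drawings tell us which atoms end up joined. What the climb costs, and where its top lies, we have to take from the calculation, so we need its conventions. For the energies, unless something else is named, barriers are counted from the complex of the two partners and given in electronic energy, in the gas phase, at B3LYP-D3(BJ)/def2-SVP. For the bonds, by bond order is meant the Wiberg bond order in the IAO basis. The path runs in one stage.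

Keep your eye on the pairs N6 and C4, and N9 and C3, which are the atoms that have to meet. On the climb, once 24% of the stretch of the path in which the bonds change lies behind, the electronic energy at B3LYP-D3(BJ)/def2-SVP in the gas phase has come to 19.0 kcal/mol above the complex of the two partners; N6-C4 measures 2.37 Å (bond order 0.13), N9-C3 measures 2.42 Å (0.16).

Where does the transition state lie? The transition state is reached at 41% of the stretch of the path in which the bonds change.

How high is it? The calculation finds a barrier that comes to 21.0 kcal/mol in electronic energy above the complex of the two partners at B3LYP-D3(BJ)/def2-SVP in the gas phase. Beside it stands a barrier that comes to 25.0 kcal/mol in electronic energy above the complex of the two partners at ωB97M-V/def2-TZVP//B3LYP-D3(BJ)/def2-SVP in the gas phase.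

How far have the two forming bonds come at the transition state, judged by bond order? The two forming bonds have made 31% of their change in bond order at the transition state, on average: by that measure (under 40% early, over 60% late) it is early; where it lies on the way, in per cent of the stretch, is another measure.

Now the descent, and again the atoms to look at are N6, C4, N9 and C3. On this side of the saddle point, once 97% of the stretch of the path in which the bonds change lies behind, the electronic energy at B3LYP-D3(BJ)/def2-SVP in the gas phase has come to 10.8 kcal/mol below the complex of the two partners; N6-C4 measures 1.66 Å (bond order 0.85), N9-C3 measures 1.53 Å (0.94).

The path goes on beyond the point at 97% of that stretch: the energy there is still 12.9 kcal/mol above the minimum at the product end of the path. The whole step comes out with a reaction energy of -23.7 kcal/mol in electronic energy between the minima at the two ends of the path at B3LYP-D3(BJ)/def2-SVP in the gas phase.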